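We draw the ring of atoms in which the bonds change, here for the 4-fluorophenyl member: `Fc1ccc([C:7]#[N+:5][O-:6])cc1.CCO[C:8]#[CH:9]>>CCO[c:8]1[c:7](-c2ccc(F)cc2)[n:5][o:6][cH:9]1`. Let us walk round it. C7, N5 and O6 come from one partner, a chain of three atoms with a triple bond between C7 and N5, a plus charge on N5 and a minus charge on O6. C8 and C9 come from the other partner, the two ends of a carbon-carbon triple bond. C8 carries the ethoxy group through its oxygen, and C9 carries a hydrogen. Two bonds form, C7-C8 and O6-C9, and as drawn nothing breaks. In all six members the reacting atoms form a ring of five at the transition state.

What differs from member to member? Only the group on C7, and that group sits directly on a reacting atom. The ethoxy partner stays the same throughout. We write up three of the starting molecules: `CC#[N+][O-]` for the methyl member, `CC(C)C#[N+][O-]` for the isopropyl member and `C=CC#[N+][O-]` for the vinyl member.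

Now we sort the six by what is drawn at C7. In the methyl, ethyl and isopropyl members, C7 is bonded to a saturated carbon. That carbon bears three hydrogens in the methyl group, two in the ethyl group and one in the isopropyl group. In the vinyl member, C7 is bonded to a carbon of a carbon-carbon double bond. In the remaining two, C7 is bonded to a benzene ring, with the fluorine para to C7 in the 4-fluorophenyl member and meta to C7 in the 3-fluorophenyl member.

That leaves us with a list of open questions. How high is each barrier? What does each reaction release? How long are the two forming bonds at the saddle point, and how evenly do they change?

We start with the barriers, and for those we fix our convention: energies are given in electronic energy at ωB97M-V/def2-TZVP//B3LYP-D3(BJ)/def2-SVP in the gas phase and a barrier is counted from the separated molecules, unless something else is named. Setting one ring member beside one saturated member, the barrier in electronic energy above the separated molecules at ωB97M-V/def2-TZVP//B3LYP-D3(BJ)/def2-SVP in the gas phase for the 4-fluorophenyl member, 15.9 kcal/mol, is higher than that for the isopropyl member, 14.8 kcal/mol. The next pair on the board brings in the double bond: the barrier in electronic energy above the separated molecules at ωB97M-V/def2-TZVP//B3LYP-D3(BJ)/def2-SVP in the gas phase for the ethyl member, 15.0 kcal/mol, is lower than that for the vinyl member, 16.2 kcal/mol. Two members remain. The calculation gives a barrier of 15.9 kcal/mol in electronic energy above the separated molecules at ωB97M-V/def2-TZVP//B3LYP-D3(BJ)/def2-SVP in the gas phase for the methyl member. Beside that we write a barrier of 16.0 kcal/mol in electronic energy above the separated molecules at ωB97M-V/def2-TZVP//B3LYP-D3(BJ)/def2-SVP in the gas phase for the 3-fluorophenyl member. Across all six we have a range of 1.4 kcal/mol between the lowest and the highest value of the barrier in electronic energy above the separated molecules at ωB97M-V/def2-TZVP//B3LYP-D3(BJ)/def2-SVP in the gas phase in the series. Next to it goes a range of 1.5 kcal/mol between the lowest and the highest value of the barrier in electronic energy above the separated molecules at B3LYP-D3(BJ)/def2-SVP in the gas phase in the series.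

Now the reaction energy. Every product holds the same five-membered ring as drawn, with the ethoxy group on C8 and the varied group on C7. What energy goes with closing that ring in each member? Among the saturated groups we find a reaction energy for the methyl member of -87.0 kcal/mol in electronic energy between the separate, relaxed molecules of the two sides at ωB97M-V/def2-TZVP//B3LYP-D3(BJ)/def2-SVP in the gas phase and a reaction energy for the ethyl member of -86.0 kcal/mol in electronic energy between the separate, relaxed molecules of the two sides at ωB97M-V/def2-TZVP//B3LYP-D3(BJ)/def2-SVP in the gas phase. Then come a reaction energy for the isopropyl member of -87.3 kcal/mol in electronic energy between the separate, relaxed molecules of the two sides at ωB97M-V/def2-TZVP//B3LYP-D3(BJ)/def2-SVP in the gas phase and a reaction energy for the vinyl member of -87.6 kcal/mol in electronic energy between the separate, relaxed molecules of the two sides at ωB97M-V/def2-TZVP//B3LYP-D3(BJ)/def2-SVP in the gas phase. The two fluorinated rings complete the column with a reaction energy for the 4-fluorophenyl member of -87.5 kcal/mol in electronic energy between the separate, relaxed molecules of the two sides at ωB97M-V/def2-TZVP//B3LYP-D3(BJ)/def2-SVP in the gas phase and a reaction energy for the 3-fluorophenyl member of -87.9 kcal/mol in electronic energy between the separate, relaxed molecules of the two sides at ωB97M-V/def2-TZVP//B3LYP-D3(BJ)/def2-SVP in the gas phase.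

We turn to the saddle point itself, and to one quantity at a time. What are the two distances between the partners? For the three saturated groups the optimised structures have C7-C8 at 2.20 Å and O6-C9 at 2.36 Å at the transition state of the methyl member, C7-C8 at 2.18 Å and O6-C9 at 2.39 Å at the transition state of the ethyl member and C7-C8 at 2.18 Å and O6-C9 at 2.40 Å at the transition state of the isopropyl member. The other three members have C7-C8 at 2.19 Å and O6-C9 at 2.39 Å at the transition state of the vinyl member, C7-C8 at 2.23 Å and O6-C9 at 2.33 Å at the transition state of the 4-fluorophenyl member and C7-C8 at 2.24 Å and O6-C9 at 2.32 Å at the transition state of the 3-fluorophenyl member.

To say how far a bond has come we need a scale, and by bond order is meant the Wiberg bond order in the IAO basis, at B3LYP-D3(BJ)/def2-SVP. Where on the path do these saddle points stand? The transition state is early in all six members. We take one member for a close look: on average the two forming bonds stand at 20% of their change in bond order at the transition state of the methyl member. Within that same member, C7-C8 and O6-C9 are about equally far along at the transition state of the methyl member.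

One question is left on the board: how evenly do the two forming bonds change in each member? The saturated groups show a synchronicity of 0.90 at the transition state of the methyl member, a synchronicity of 0.88 at the transition state of the ethyl member and a synchronicity of 0.88 at the transition state of the isopropyl member. The other three show a synchronicity of 0.88 at the transition state of the vinyl member, a synchronicity of 0.91 at the transition state of the 4-fluorophenyl member and a synchronicity of 0.91 at the transition state of the 3-fluorophenyl member.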